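`C[C@@H:8]([CH3:6])[Se@@:4](c1ccc(F)cc1)=[O:1]`

In the reactant, the selenium atom Se4 carries an oxygen, O1, drawn with a double bond, a para-fluorophenyl ring, and an isopropyl group joined through its central carbon, C8. The reaction as drawn is `C[C@@H:8]([CH3:6])[Se@@:4](c1ccc(F)cc1)=[O:1]>>C[CH:8]=[CH2:6].Fc1ccc([Se:4][OH:1])cc1`. As drawn, from left to right, this step is a selenoxide syn elimination. C8 is a secondary carbon bound to selenium, C6 is one of its two methyl carbons, and H6 is one of the three hydrogens on C6. The reacting hydrogen therefore sits on the carbon next to the one bound to selenium. The product side holds two separate molecules. One is propene, `[CH2:6]=[CH:8]C`, with C6 as its terminal methylene end and C8 as the inner alkene carbon, which bears the remaining methyl group. The other is the selenenic acid `[OH:1][Se:4]c1ccc(F)cc1`, in which O1 bears the former H6. H6-O1 is the new bond, joining the oxygen to the hydrogen that the reactant holds on C6. H6-C6 breaks. C8-Se4 breaks, and this separates the three-carbon chain from selenium. C6-C8 rises to a double bond. The selenium-oxygen bond, drawn double in the reactant, is drawn single in the product. Selenium has three substituents in the reactant and two in the product, and the configuration drawn at Se4 in the reactant has no counterpart on the product side. Throughout this class one molecule becomes two; everything here is at B3LYP-D3(BJ)/def2-SVP in the gas phase, the geometries and harmonic frequencies too; the two reaction energies told here are taken between the separate, relaxed molecules of the two sides, as the product side's energy less the reactant side's; each species counts as an ideal gas at 1 atm, 298.15 K. The correction of this step is -15.2 kcal/mol: its reaction energy is 5.1 kcal/mol in electronic energy and -10.1 kcal/mol in free energy. -13.4 kcal/mol is the entropy term by itself: splitting one molecule into two trades vibration for translation and rotation; the rest of the correction, -1.8 kcal/mol, is zero-point energy and thermal enthalpy. For the 8,144 computed steps of whatever class in which one molecule becomes two, the largest with 24 non-hydrogen atoms, the corrections centre on a median of -15.1 kcal/mol, with four in five between -17.1 kcal/mol and -13.3 kcal/mol; so a step of no known class is estimated by its electronic reaction energy less 15.1 kcal/mol, with 2.0 kcal/mol as the margin. The margin is too narrow for some kinds of splitting, though, which take off about 18 kcal/mol. The 106 steps counted for this class have their median correction at -15.1 kcal/mol, and four in five of the corrections lie between -16.4 kcal/mol and -14.1 kcal/mol; the step told here stands inside that range. For a further step of the class: take 15.1 kcal/mol off its electronic reaction energy to obtain the one in free energy; margin 1.3 kcal/mol, that range's farthest reach from its median; a margin here is on the correction alone, not on the reaction energy's own accuracy. For this step the coarser estimate is -10.0 kcal/mol, the computed value -10.1 kcal/mol: 0.1 kcal/mol away, inside the coarser rule's margin of 2.0 kcal/mol. By the class's median, 5.1 kcal/mol less 15.1 kcal/mol, the estimate for this step is -10.0 kcal/mol: a gap of 0.1 kcal/mol to the computed -10.1 kcal/mol, inside the class's margin of 1.3 kcal/mol; here the two rules come equally near.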